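A: How high is the barrier of this step? `c1(CCCCNC(n2c(oc3c[n:1]ccc23)=O)=O)ccccc1.[CH3:4][Br:9]>>[n+:1]1([CH3:4])cc2oc(=O)n(c2cc1)C(NCCCCc1ccccc1)=O.[Br-:9]`

B: Which bonds have to change between the two sides?

A: The step is a displacement of halide from an alkyl halide by the ring nitrogen of a pyridine-type ring. N1-C4 forms and C4-Br9 breaks. Those are the only two bonds on the list.

B: What sits on the reacting atoms?

A: C4 carries three hydrogens besides Br9. N1 stands in a ring between two carbons, each bearing one hydrogen.

B: And the rest of the substrate?

A: The ring has six members and shares an edge with a five-membered ring, which contains an oxygen, a nitrogen and a carbonyl carbon. That nitrogen carries a further carbonyl group, whose other side holds a second nitrogen with one hydrogen and a four-carbon chain ending in a phenyl group.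

B: What do the formal charges look like on each side?

A: The reactants are both neutral. In the product N1 bears a positive formal charge, and Br9 is a bromide ion.

B: How long are the two changing bonds at the transition state?

A: The optimised structure has N1-C4 of length 1.89 Å and C4-Br9 at 2.50 Å at the transition state. For comparison, the calculation returns C4-Br9 measuring 1.94 Å at the path's reactant end and an N1-C4 distance of 1.50 Å at the end of the path. Wiberg bond orders and charges stem from GFN2-xTB.

B: What are the bond orders of those two bonds at the saddle point?

A: The transition state shows an N1-C4 bond order of 0.41 in the transition state and a C4-Br9 bond order of 0.53.

B: Which partner gives up charge, and which takes it up?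

A: The substrate has given up charge at the transition state, and the bromomethane has taken up charge at the transition state.

B: Back to my opening question, then: how high is it?

A: The origin of the energies and geometries is OrbMol v2, a neural network potential. The measure is gas-phase free energy (298 K, 1 atm, low modes treated after Grimme), from the partners' complex, unless noted. For this step the calculation gives a 33.2 kcal/mol barrier. The barrier comes from one starting conformer. The potential imitates ωB97M-V/def2-TZVPD.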